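Imagine you are handed only what the forecaster had. It saw the structures, the bonds that change, the level of theory, the medium and the question asked. It saw no number of the calculation: no energy, no distance, no bond order. The step in front of it was this: `Fc1cc[c:1]2c(c1)[c:7]([C:10](=[O:9])[O-:8])[n:2][o:4]2>>[O:9]=[C:10]=[O:8].Fc1cc[c:1]([O-:4])c([C:7]#[N:2])c1`

The step drawn here, read from left to right, is a Kemp decarboxylation, in which a 1,2-benzisoxazole-3-carboxylate loses carbon dioxide in one step as the N-O bond breaks.

Look at the left side first. What can you read off? The carboxylate group hangs on C7, its carbon is C10, and its two oxygens are O8 and O9. C7 is bonded to N2, N2 to O4, and O4 to C1. That chain closes a five-membered ring, fused to a benzene ring that carries the fluorine. On the right you find carbon dioxide, built from C10, O8 and O9, and a benzene ring with a cyano group made of C7 and N2 and a negative charge on O4. Two bonds break as drawn: C10-C7 and N2-O4. So what do you ask? How far has each of them gone at the transition state, and how high is the pass?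

The forecaster pictured one event in which the electrons of C10-C7 would flow toward C7 and push the negative charge out onto O4. It reasoned that C10-C7 would stretch a long way because C10 must become nearly linear and depart. It expected N2-O4 to trail that bond because the charge on O4 should develop only once C10-C7 was largely gone. The forecaster expected a strongly exothermic step in this medium, and it judged that the geometry would be advanced along both bonds. The forecaster concluded that the transition state would be central. The forecaster reasoned that the barrier would be that of a carboxylate in a plain continuum with no explicit contacts at its oxygens.

Now open the calculation. It locates a saddle point with a single imaginary frequency of 415i cm-1, and the path runs in one stage.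

Take the bond to the carboxylate carbon. The optimised structures have a C10-C7 distance of 1.53 Å at the reactant end of the path and a C10-C7 distance of 1.81 Å at the transition state. The forecast of 2.05 Å for C10-C7 is 0.24 Å longer than the calculated value.

And the bond between nitrogen and oxygen in the ring? Here you find an N2-O4 distance of 1.40 Å at the reactant end of the path and an N2-O4 distance of 2.11 Å at the transition state. The forecast of 1.65 Å for N2-O4 is 0.46 Å shorter than the calculated value.

Watch the motion itself as you cross the saddle point: C10-C7 makes up 48% of the stretching of the two breaking bonds in the imaginary mode, and N2-O4 makes up 52% of the stretching of the two breaking bonds in the imaginary mode.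

Distances are one measure, and bond orders are another. For the second measure, the bond orders are of Wiberg's kind, in the IAO basis and the charges are IAO charges, at B3LYP-D3(BJ)/ma-def2-SVP (with p functions on hydrogen). At the saddle point the carbon dioxide unit carries O8-C10 with a bond order of 1.67 at the transition state and O9-C10 with a bond order of 1.67. The other fragment has C7-N2 with a bond order of 2.14 and O4-C1 with a bond order of 1.34.

What of the two breaking bonds? In the calculation, the bond order of C10-C7 at the transition state, 0.49, is larger than that of N2-O4, 0.36. C10-C7 has made 46% of its change in bond order at the transition state, and N2-O4 has made 67% of its change in bond order. N2-O4 is further along than C10-C7 at the transition state. Along the path N2-O4 changes before C10-C7. The blind forecast that N2-O4 would trail C10-C7 does not hold. The two breaking bonds have made 57% of their change in bond order on average at the transition state, and the saddle point has a synchronicity of 0.82 at the transition state. The blind forecast that the transition state would be central holds: the saddle point is central.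

That leaves the energies. Unless something else is named, an energy here is an electronic energy at ωB97M-V/def2-TZVP on geometries from B3LYP-D3(BJ)/ma-def2-SVP (with p functions on hydrogen) in a conductor-like polarizable continuum model of acetonitrile, and a barrier is counted from the reactant at its lowest located minimum; the geometries were optimised in that medium too. Over the whole step the calculation gives a reaction energy of -21.3 kcal/mol in electronic energy between the separate, relaxed molecules of the two sides at ωB97M-V/def2-TZVP//B3LYP-D3(BJ)/ma-def2-SVP (with p functions on hydrogen) in a conductor-like polarizable continuum model of acetonitrile.

And how high is the pass? The climb comes out as a 29.5 kcal/mol barrier in electronic energy above the reactant at its lowest located minimum at ωB97M-V/def2-TZVP//B3LYP-D3(BJ)/ma-def2-SVP (with p functions on hydrogen) in a conductor-like polarizable continuum model of acetonitrile. The blind forecast of 20.0 kcal/mol for the barrier in electronic energy above the reactant at its lowest located minimum at ωB97M-V/def2-TZVP//B3LYP-D3(BJ)/ma-def2-SVP (with p functions on hydrogen) in a conductor-like polarizable continuum model of acetonitrile lies 9.5 kcal/mol under the calculated value.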